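`[CH:8]#[N+:9][NH-:6].Fc1cccc([CH:4]=[O:7])c1`

Two bonds have to be made in this case, C8-O7 and N6-C4, and no bond is drawn as breaking outright. The step is drawn as `[CH:8]#[N+:9][NH-:6].Fc1cccc([CH:4]=[O:7])c1>>Fc1cccc([C@H:4]2[NH:6][N:9]=[CH:8][O:7]2)c1`. The step drawn here, read from left to right, is a 1,3-dipolar cycloaddition of a nitrile imine to a carbonyl group.

The left-hand partner is a chain of three heavy atoms: C8 carries one hydrogen and is joined by a triple bond to N9, which bears a formal positive charge, and N9 is joined by a single bond to N6, which bears one hydrogen and a formal negative charge. The other partner holds the carbonyl group, with O7 doubly bonded to C4, and C4 carries one hydrogen and a benzene ring with a fluorine substituent. The new bonds tie the two ends of the chain to the two atoms of the carbonyl group: C8 goes to O7, N6 goes to C4. A ring of five atoms results, made up of C4, N6, N9, C8 and O7, with the fluorinated benzene ring left on C4. O7-C4 drops to a single bond. C8-N9, triple on the left, is drawn double on the right, and the formal charges of N9 and N6 are gone there. The product is drawn with a defined configuration at C4.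

What the drawing leaves open concerns the energy along the path and the position of the transition state on it. From here on, unless the sentence names something else, read every energy as electronic energy at B3LYP-D3(BJ)/def2-SVP in the gas phase and every barrier as measured from the complex of the two partners. Throughout, by bond order is meant the Wiberg bond order in the IAO basis, by charge the IAO charge.

The pairs to watch along the path are C8 with O7 and N6 with C4: once 4% of the stretch of the path in which the bonds change lies behind, the electronic energy at B3LYP-D3(BJ)/def2-SVP in the gas phase has come to 5.9 kcal/mol above the complex of the two partners; C8-O7 measures 2.49 Å (bond order 0.05), N6-C4 measures 2.51 Å (0.09). Where does the transition state lie? In the calculation, the transition state lies at 41% of the stretch of the path in which the bonds change. How high is the climb to it? The optimised path gives a 12.9 kcal/mol barrier above the complex of the two partners, in electronic energy at B3LYP-D3(BJ)/def2-SVP in the gas phase. Beside it stands a 12.9 kcal/mol barrier above the complex of the two partners, in electronic energy at ωB97M-V/def2-TZVP//B3LYP-D3(BJ)/def2-SVP in the gas phase. C8-O7 and N6-C4 are again the bonds to read at that point: once 41% of the stretch of the path in which the bonds change lies behind, the electronic energy at B3LYP-D3(BJ)/def2-SVP in the gas phase has come to 12.9 kcal/mol above the complex of the two partners; C8-O7 measures 2.03 Å (bond order 0.29), N6-C4 measures 2.18 Å (0.32). The point at 41% of that stretch is not the path's end: its energy stands 52.5 kcal/mol above the minimum at the product end of the path. The calculation gives a reaction energy that comes to -39.6 kcal/mol between the minima at the two ends of the path, in electronic energy at B3LYP-D3(BJ)/def2-SVP in the gas phase.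

How far have the two forming bonds come at the transition state? The two forming bonds have made 29% of their change in bond order at the transition state, on average: by that measure (under 40% early, over 60% late) it is early; where it lies on the way, in per cent of the stretch, is another measure. The path runs in one stage. With the geometries unchanged, a better level, ωB97M-V/def2-TZVP, gives this step a reaction energy of -48.6 kcal/mol.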